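Which bonds form and which break? Read them off this step: `[Pd+:2]<-1<-2(<-[P:1](C(C)C)(CC[P:3]2(C(C)C)C(C)C)C(C)C)(<-[CH:5](C(OC)=O)=[CH2:6]1)[c:4]1cc2c(NC(=NS2(=O)=O)OC(C)C)cc1Cl>>[Pd+:2]<-1<-2(<-[P:1](CC[P:3]1(C(C)C)C(C)C)(C(C)C)C(C)C)[C@H:5](C(=O)OC)[CH2:6][c:4]12cc2S(=O)(=O)N=C(OC(C)C)Nc2cc1Cl`. As drawn, C4-C6 forms, Pd2-C6 breaks, Pd2-C4 loosens, Pd2-C5 becomes a σ bond and C5-C6 drops from a double to a single bond. The step is the shift of an aryl carbon from cationic palladium to a bound alkene. Before you go on, learn how the drawing is written. Arrows mark ligand atoms that lend electrons to the metal, and arrows from neighbouring carbons stand together for one side-on hold. A neural network potential named OrbMol v2 produced both geometries and energies. What sits on the metal? In the starting complex Pd2 bears bis(diisopropylphosphino)ethane. That ligand closes a five-membered ring with Pd2. Pd2 also holds the aryl carbon C4 and the alkene C5-C6. C4 belongs to a benzene ring with a chlorine on the neighbouring carbon, and that ring is fused to a six-membered ring of sulfur, nitrogen and carbon atoms bearing an isopropoxy group. C5 carries a methyl ester, and C6 is the methylene end of the alkene. What charge do you carry through the step? The system holds a single positive charge in all, and the counterion was left out. Which atoms stand opposite each other on the metal? At the start C4 stands across Pd2 from P3, at the end C5 from P1; forms with the ligands rearranged were left out. How does the alkene lie? At the start the alkene already lies near the plane of the other ligands, and the cost of turning it from an upright form is not counted. And what becomes of C4 on the metal? C4 stays on Pd2 at the end in a looser hold, drawn as an arrow.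

Now let the three points tell you the shape. Follow the new bond first. C4-C6 moves from 2.70 Å through 2.05 Å in the transition state to 1.53 Å. Then turn to the carbons on Pd2. Pd2-C4 passes from 2.07 Å at the start to 2.15 Å in the transition state. At the saddle point Pd2-C6 stands at 2.38 Å; it is 2.36 Å at the start and 2.73 Å at the end. At the transition state Pd2-C5 is 2.16 Å, at the end 2.09 Å. C5-C6 is 1.42 Å at the saddle point, against 1.36 Å at the start and 1.53 Å at the end. Finish the shape with the phosphorus atoms. Pd2-P3 passes from 2.38 Å at the start to 2.32 Å at the saddle and to 2.26 Å at the end. At the transition state Pd2-P1 reads 2.31 Å; it is 2.29 Å at the start and 2.37 Å at the end. At the start the angle P3-Pd2-P1 is 85°, at the transition state 86°, at the end 87°. OrbMol v2 approximates ωB97M-V/def2-TZVPD; a small network trained at this level on similar steps corrected its electronic energies. What does the climb cost you? Values are gas-phase electronic energy, measured from the starting minimum, save where noted. You face a climb of 8.9 kcal/mol in electronic energy to the saddle point and an activation barrier of 8.6 kcal/mol in free energy (298 K, one atmosphere, low modes after Grimme). The barrier belongs to one starting conformer. And where does the step finish? The second minimum sits 12.6 kcal/mol below the first in electronic energy. The thermal terms come from the potential without the correction. In free energy at 298 K the end lies at -11.2 kcal/mol against the start. Just this step of the cycle was computed.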